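Two bonds have to break and two have to form in `C[CH:9]([O:6]N)[CH:8](N)N>>C[CH2:9][C:8](N)(N)[O:6]N`: C8-H8 and C9-O6 break, C9-H8 and C8-O6 form. Read it as a swap on two neighbouring carbons. In the reactant, C9 carries a methyl group, a hydrogen and O6, and O6 carries an amino group; C8 carries two amino groups and H8. In the product, the former H8 sits on C9, and O6, still with its amino group, sits on C8 beside the same two amino groups. The carbon chain stays as drawn, and the drawing has no reagent in it: one molecule goes in and one comes out. So a hydrogen and an oxygen group trade places inside one molecule. In the calculation the reacting atoms form a ring of four atoms at the transition state.

A chemist looking at that drawing wants a few things settled. How high is the barrier? Where on the path does the transition state lie? Do the four bonds change together or one after the other? And once the hydrogen and the oxygen have traded places, where does the energy stand against the starting material?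

Two conventions come in here, one for the bonds and one for the energies. For tracking the bonds, the bond orders are of Wiberg's kind, in the IAO basis and the charges are IAO charges. For the heights, energies are given in electronic energy at B3LYP-D3(BJ)/def2-SVP in the gas phase, unless something else is named, and a barrier is counted from the minimum at the reactant end of the path.

Start with the top of the climb. The transition state lies at 20% of the stretch of the path in which the bonds change, and judged by how far the bond changes have come, the transition state is central. The climb comes out as a 73.1 kcal/mol barrier in electronic energy above the minimum at the reactant end of the path at B3LYP-D3(BJ)/def2-SVP in the gas phase. Alongside it stands a 79.5 kcal/mol barrier in electronic energy above the minimum at the reactant end of the path at ωB97M-V/def2-TZVP//B3LYP-D3(BJ)/def2-SVP in the gas phase.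

Which bonds have moved at that top? At the transition state, C9-H8 is less advanced than C8-H8, and at the transition state, C9-O6 is further along than C9-H8. The new bond to O6 comes into the comparison as well: at the transition state, C9-H8 is further along than C8-O6.

Now look at H8 and O6 and the two carbons they join: at 25% of the stretch of the path in which the bonds change the electronic energy at B3LYP-D3(BJ)/def2-SVP in the gas phase is 69.2 kcal/mol above the minimum at the reactant end of the path, with C9-H8 at 1.42 Å (bond order 0.58), C8-O6 at 2.50 Å (0.06), C8-H8 at 1.76 Å (0.13), C9-O6 at 2.05 Å (0.21).

Next comes the sequence of the four bonds over the whole stretch. Along the path the bonds change in one stage. Measured against the new bond on C8, along the path C8-O6 lags behind C8-H8, and along the path C8-O6 lags behind C9-O6. The same goes for the new bond on C9: along the path C8-O6 lags behind C9-H8. Each bond also has its own midpoint to read: C8-H8 is half changed at 15% of the stretch of the path in which the bonds change, C9-O6 is half changed at 16% of that stretch and C9-H8 is half changed at 22% of that stretch. The remaining bond is the one that O6 makes to C8: C8-O6 is half changed at 78% of that stretch.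

Then look at the four bonds once more, where at 99% of the stretch of the path in which the bonds change the electronic energy at B3LYP-D3(BJ)/def2-SVP in the gas phase is 0.8 kcal/mol above the minimum at the reactant end of the path, with C9-H8 at 1.10 Å (bond order 0.94), C8-O6 at 1.71 Å (0.65), C8-H8 at 2.14 Å (0.00), C9-O6 at 2.45 Å (0.01). At 99% of that stretch the path is not yet at its end: the energy there lies 8.3 kcal/mol above the minimum at the product end of the path. The calculation gives a reaction energy of -7.5 kcal/mol in electronic energy between the minima at the two ends of the path at B3LYP-D3(BJ)/def2-SVP in the gas phase.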